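`COC(=O)O[C:9]1=[CH:2][CH2:8][CH:1]=[C:4](C)[CH2:5]1`

The methoxycarbonyloxy group on C9 and the methyl group on C4 flank the reacting carbon C5 in the reaction as drawn: `COC(=O)O[C:9]1=[CH:2][CH2:8][CH:1]=[C:4](C)[CH2:5]1>>COC(=O)O[c:9]1[cH:2][cH:8][cH:1][c:4](C)[cH:5]1.[H][H]`.

The step drawn here, read from left to right, is a loss of dihydrogen from a cyclohexa-1,4-diene to an arene.

What is each molecule? The reactant is a six-membered carbon ring, running C9, C2, C8, C1, C4, C5, with its double bonds drawn at C2-C9 and C4-C1. The products are dihydrogen and the arene, a methyl aryl carbonate that has a methyl group on the ring.

What stands at the reacting atoms? C8 and C5 are the two ring methylene carbons, and two ring atoms separate them on each side. C8 carries H8 and a second hydrogen, and its ring neighbours C2 and C1 carry one hydrogen each. C5 carries H5 and a second hydrogen, and its ring neighbours C9 and C4 carry the two groups named above.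

Which bonds change? H8-C8 breaks, C5-H5 breaks, and H8-H5 forms. C8-C2, C8-C1, C9-C5 and C5-C4 gain double-bond character. C2-C9 and C4-C1, drawn double in the reactant, become ring bonds of the arene.

Nothing was optimised in a solvent model: the gas-phase geometries are kept, and the energy in such a model is computed on them as they are; the zero of every barrier is the reactant at its lowest located minimum; all barriers rest on electronic energies from B3LYP-D3(BJ)/def2-SVP.

For this step a barrier of 49.2 kcal/mol in the gas phase stands beside one of 49.7 kcal/mol in a conductor-like polarizable continuum model of acetonitrile, a shift of +0.5 kcal/mol with the change of medium.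

Taking the 117 counted steps of the class together, eight of ten shifts lie from -0.5 kcal/mol to -0.1 kcal/mol, around a median of -0.3 kcal/mol; this step belongs to those counted and lies above that span.

As for a further step of this class, the barrier in the conductor-like model of acetonitrile is estimated as the one in the gas phase less 0.3 kcal/mol; the margin that goes with the estimate is 0.2 kcal/mol, the farthest that the span runs from its median; no error of a continuum model is in that margin, only the spread of the shift; with 0.2 kcal/mol of margin on 0.3 kcal/mol, eight cases of ten share the sign of the shift, while its size runs from -0.5 kcal/mol to -0.1 kcal/mol.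

Carried out on this step, the rule gives 49.2 kcal/mol less 0.3 kcal/mol, that is 48.9 kcal/mol, while the conductor-like model of acetonitrile gives 49.7 kcal/mol, and that leaves 0.8 kcal/mol, outside the margin; with nothing taken off the gap would be 0.5 kcal/mol: on this step the rule does worse than leaving the barrier as it is.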